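Two small molecules meet here, and the place to begin is what each carries at its reacting atoms. In `CCS/[CH:7]=[CH:1]/[CH:5]=[CH2:8]` the chain runs C7, C1, C5, C8. C7 bears the ethylthio group, so sulfur is bonded directly to a reacting atom, while C8 at the other end is a plain methylene end. C1 and C5 are the inner carbons of the chain and carry only hydrogen. The double bonds are C7-C1 and C5-C8. In `N#C/[CH:9]=[CH:2]/C#N` the carbons C9 and C2 are joined by a double bond, and each bears one cyano group, the two drawn trans across that bond.

What has to happen to these atoms? Written out with its labels, path 1 runs `CCS/[CH:7]=[CH:1]/[CH:5]=[CH2:8].N#C/[CH:9]=[CH:2]/C#N>>CCS[C@@H:7]1[CH:1]=[CH:5][CH2:8][C@H:9](C#N)[C@H:2]1C#N`. The product is a six-membered ring of C7, C1, C5, C8, C9 and C2. Two new bonds are needed, C8-C9 and C7-C2. C5-C1 rises to a double bond, while C8-C5, C1-C7 and C9-C2 each drops to a single bond.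

Where do the two paths part? The list of changing bonds is the same for both. Path 1 ends in `CCS[C@@H:7]1[CH:1]=[CH:5][CH2:8][C@H:9](C#N)[C@H:2]1C#N` and path 2 in `CCS[C@@H:7]1[CH:1]=[CH:5][CH2:8][C@@H:9](C#N)[C@@H:2]1C#N`. These two drawings differ at C9 and C2, the carbons with the cyano groups, where both configurations are reversed, and C7 is drawn alike in them.

Which of the two would have the lower barrier? From the structures one would expect that the paths would differ in where each cyano group would come to lie. The forecaster reasoned that the cyano group on C2 would lie near the sulfur-bearing end in path 2. It reasoned that the sulfur lone pairs could interact favourably with that nitrile. The forecaster thought that the cyano group on C9 would be pressed into the region of the C8-C9 bond in path 1. The forecaster expected that path 2 would have the lower barrier.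

What follows is electronic energy at ωB97M-V/def2-TZVP on geometries from B3LYP-D3(BJ)/def2-SVP in the gas phase wherever nothing else is named, with each barrier counted from the separated molecules. The blind forecast that path 2 would have the lower barrier does not hold: the barrier in electronic energy above the separated molecules at ωB97M-V/def2-TZVP//B3LYP-D3(BJ)/def2-SVP in the gas phase on path 1, 13.2 kcal/mol, and that on path 2, 13.8 kcal/mol, are about the same.

How far apart do the two barriers stand? The barrier in electronic energy above the separated molecules at ωB97M-V/def2-TZVP//B3LYP-D3(BJ)/def2-SVP in the gas phase of path 2 and that of path 1 lie 0.6 kcal/mol apart, which counts as about the same. For the choice between them, path 1 and path 2 lie too close to name a winner.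

What do the two transition states look like, then? Bond order is the measure of how far each bond has moved, and the bond orders are of Wiberg's kind, in the IAO basis, at B3LYP-D3(BJ)/def2-SVP. As for the place along the path, the transition state is early in both paths.

Which new bond has the start on the other? C8-C9 is further along than C7-C2 at the transition state of path 1, and C8-C9 is further along than C7-C2 at the transition state of path 2. The two paths are about the same in the mean share of their change in bond order that the two forming bonds have made, the share of its change in bond order that C8-C9 has made and the share of its change in bond order that C7-C2 has made, all at the transition state.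

How evenly have the two new bonds moved in each path? The synchronicity at the transition state of path 1, 0.68, is smaller than that at the transition state of path 2, 0.76.

And the products of the two paths? The reaction energy in electronic energy between the separate, relaxed molecules of the two sides at ωB97M-V/def2-TZVP//B3LYP-D3(BJ)/def2-SVP in the gas phase on path 2, -46.3 kcal/mol, is lower than that on path 1, -45.1 kcal/mol.

One more pair of barriers remains, the one from the method behind the geometries. The barrier in electronic energy above the separated molecules at B3LYP-D3(BJ)/def2-SVP in the gas phase on path 1, 6.5 kcal/mol, and that on path 2, 7.4 kcal/mol, are about the same.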